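Exam question: for the step `CC(=O)OC[C:2]1=[CH:12][CH:13]=[C:10](C)[CH2:1][CH2:8]1.[CH:11]#[CH:4]>>CC(=O)OC[c:2]1[cH:12][cH:13][c:10](C)[cH:1][cH:8]1.[CH2:11]=[CH2:4]`, trace the changing bonds along the path from the reactant end to the product end and give the barrier.

Two bonds have to be made, H1-C11 and H8-C4, and two have to be broken, H1-C1 and C8-H8. The step drawn here, read from left to right, is a transfer of two hydrogens from a cyclohexadiene to an alkyne, drawn as one step.

The ring of `CC(=O)OC[C:2]1=[CH:12][CH:13]=[C:10](C)[CH2:1][CH2:8]1` has six carbons, C2, C12, C13, C10, C1 and C8. C2 and C12 share a double bond, and so do C13 and C10. C2 carries a methylene group that links it to the ester oxygen, and C10 carries a methyl group. C1 and C8 are neighbours, and each bears two hydrogens: H1 is one of those on C1, H8 one of those on C8. The other partner, `[CH:11]#[CH:4]`, has two carbons, C11 and C4, joined by a triple bond, with one hydrogen on each. H1 goes to C11 and H8 goes to C4. C1 and C8 are bonded to each other, and so are C11 and C4, so the two hydrogens leave one pair of neighbours and arrive at another. On the right-hand side the ring is drawn as the benzene ring of `CC(=O)OC[c:2]1[cH:12][cH:13][c:10](C)[cH:1][cH:8]1`, and `[CH2:11]=[CH2:4]` carries H1 and H8. C11-C4 drops to a double bond, and C12-C13 and C1-C8 gain double-bond character.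

Two conventions apply from here on. Unless the sentence names something else, read every energy as electronic energy at B3LYP-D3(BJ)/def2-SVP in the gas phase and every barrier as measured from the complex of the two partners. In addition, by bond order is meant the Wiberg bond order in the IAO basis, by charge the IAO charge.

Look at H1 and H8 and at the four bonds that hold them or will hold them. At 7% of the stretch of the path in which the bonds change, the electronic energy at B3LYP-D3(BJ)/def2-SVP in the gas phase is 14.1 kcal/mol above the complex of the two partners, with H1-C11 at 1.92 Å (bond order 0.05), H8-C4 at 1.88 Å (0.05), H1-C1 at 1.10 Å (0.88), C8-H8 at 1.10 Å (0.87).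

Where does the transition state lie? The transition state lies at 50% of the stretch of the path in which the bonds change.

How high is it above the complex? The calculation gives a barrier that comes to 28.2 kcal/mol in electronic energy above the complex of the two partners at B3LYP-D3(BJ)/def2-SVP in the gas phase. Beside it stands a barrier that comes to 37.9 kcal/mol in electronic energy above the complex of the two partners at ωB97M-V/def2-TZVP//B3LYP-D3(BJ)/def2-SVP in the gas phase.

How far along are the four bonds at this saddle point? H1-C11, H8-C4, H1-C1 and C8-H8 are about equally far along at the transition state. At the transition state the four forming and breaking bonds stand, on average, at 36% of their change in bond order; under 40% counts as early and over 60% as late, so it is early; the per cent of the stretch measures something else, the place on the way.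

Do the bonds on each side change together or one after the other? Along the path H8-C4 and H1-C11 change together, and along the path H1-C1 and C8-H8 change together. The path has a single stage.

The atoms to look at next are C1 and C8 in the ring and C11 and C4 in the alkyne. At 75% of the stretch of the path in which the bonds change, the electronic energy at B3LYP-D3(BJ)/def2-SVP in the gas phase is 3.9 kcal/mol below the complex of the two partners, with H1-C11 at 1.12 Å (bond order 0.82), H8-C4 at 1.12 Å (0.81), H1-C1 at 1.66 Å (0.13), C8-H8 at 1.63 Å (0.13).

The point at 75% of that stretch is not the path's end: its energy stands 48.6 kcal/mol above the minimum at the product end of the path. The step comes to a reaction energy of -52.5 kcal/mol in electronic energy between the minima at the two ends of the path at B3LYP-D3(BJ)/def2-SVP in the gas phase.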